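Bonds to keep straight in `C[C:6]1=[C:8](Br)[C@@:11]2(C(F)(F)F)[C:2](=O)[O:3][C@@H:5]1[CH:9]=[CH:1]2>>O=[C:2]=[O:3].C[c:6]1[cH:5][cH:9][cH:1][c:11](C(F)(F)F)[c:8]1Br`: C11-C2 and C5-O3 are the two that break, and none forms between the labelled atoms. Plain forms for later: the reactant is `CC1=C(Br)[C@]2(C(F)(F)F)C=C[C@H]1OC2=O`, and the products are `O=C=O` and `Cc1cccc(C(F)(F)F)c1Br`. The step drawn here, read from left to right, is a retro-Diels-Alder loss of carbon dioxide from the bicyclic adduct of a 2-pyrone and an alkyne.

Now the reactant, atom by atom. C11 and C5 are the bridgeheads. Three bridges of two atoms each run between them: C8 and C6, C1 and C9, C2 and O3. Any two bridges plus the bridgeheads make a six-membered ring, so the bicycle contains three such rings. The bridge of C2 and O3 is the cyclic ester: C2 is the carbonyl carbon, bonded to C11 on one side and to O3 on the other, and O3 links on to C5. C8-C6 and C1-C9 are drawn as double bonds.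

Next, what sits on the reacting atoms. C11 has four neighbours: C2, C1, C8 and the carbon of a trifluoromethyl group, so it bears no hydrogen. C5 also has four: O3, C6, C9 and one hydrogen. Next door to C11, C8 carries bromine. Next door to C5, C6 carries a methyl group. C1 and C9 each carry one hydrogen. So C8 lies between C6 and C11 in the carbon ring.

Now the other side of the arrow. C2 and O3 leave with the carbonyl oxygen as carbon dioxide, and O3-C2 rises to a double bond. The six carbons that stay, C5, C6, C8, C11, C1 and C9, are a ring in the reactant too. In the product that ring is a benzene ring. C11-C1, C11-C8, C9-C5 and C5-C6 are single bonds as drawn on the left; on the right they belong to the benzene ring. C6 still bears the methyl group, C8 the bromine and C11 the trifluoromethyl group, while C5, C9 and C1 each bear one hydrogen. C11 and C5 each end with three neighbours. The two breaking bonds are of two kinds: C11-C2 joins carbon to carbon, and C5-O3 joins carbon to oxygen.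

How far a bond has come means the share that it has made of its change in Wiberg bond order between the path's two ends; energies are electronic, at B3LYP-D3(BJ)/def2-SVP, in the gas phase, counted from the minimum at the reactant end of the path. This step's barrier is 15.9 kcal/mol and its reaction energy -53.7 kcal/mol. At the saddle point C11-C2 measures 1.81 Å (bond order 0.60) and C5-O3 measures 1.91 Å (bond order 0.44). At the saddle point the two breaking bonds have come 41% of their way on the mean; its class, 372 steps computed alike, has a median of 39%, with eight of ten from 36% to 41%: this step lies at the upper edge of that span, within a point of its end. Halved at the median of their reaction energies, -53.4 kcal/mol, these steps show a median of 39% at the saddle points of the more downhill half and of 39% in the other half: within a point of each other: in this class the two halves do not part; this step is of the more downhill half. Three classes computed alike, in the order of their median reaction energies, each with that median and with the median of how far the bonds have come at its saddle points: this step's own class, 372 steps: -53.4 kcal/mol, 39%; 221 steps of the kind a [3,3]-sigmatropic rearrangement of an allylic imidate to an amide (the Overman type): -20.4 kcal/mol, 44%; 60 steps of the kind a loss of carbon dioxide from a 4-alkylidene beta-lactone to an allene: -3.3 kcal/mol, 61%. Over the steps of this step's class the bond in C11-C2's place is the further along at the saddle point in 0 of every 100, the one in C5-O3's place in 83; in 17 the two are level or no call can be made; in this step C5-O3 is the further along. In this step's class the bonds have come within 3 points of the class's median in eight of ten or more of the steps: so much to allow for on a next step of the class.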